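Notes to self on this rearrangement. Bonds to make and break in `C/[CH:5]=[CH:2]\[CH2:1][O:8]/[CH:4]=[CH:7]/[N+](=O)[O-]>>C[C@H:5]([CH:2]=[CH2:1])[C@@H:7]([N+](=O)[O-])[CH:4]=[O:8]`: C7-C5 forms and O8-C1 breaks.

Read the left side as one open chain of reacting atoms: C5, C2, C1, O8, C4, C7. C2-C5 is a double bond, drawn cis, with the methyl group on C5 and C1 on C2 standing on the same side. C1 is a methylene joined to O8, and O8 is an ether oxygen joined to C4. C7-C4 is the second double bond, drawn trans, with O8 on C4 and the nitro group on C7 standing on opposite sides. This is an allyl vinyl ether, so the step is a Claisen rearrangement, here with a nitro group on the vinyl end.

Now go through the chain atom by atom. C5 and C7 are its two ends, and C7-C5 is the new bond between them. O8-C1 is lost in the same step, which cuts the chain in the middle. The other four bonds change order: C4-O8 rises to a double bond, C1-C2 rises to a double bond, C7-C4 drops to a single bond, and C2-C5 drops to a single bond. The nitro group keeps all its bonds and its formal charges on both sides.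

The right side has an aldehyde, C4 with O8, attached to C7. C7 also carries the nitro group and is now bonded to C5. C5 carries the methyl group and a vinyl group made of C2 and C1, with C1 as the methylene end. C5 and C7 are neighbouring stereocentres as drawn.

At the saddle point the reacting atoms form a ring of six atoms, a chair: C1, C2, C5, C7, C4 and O8. How high is it?

Energies are electronic, at B3LYP-D3(BJ)/def2-SVP; the barrier is counted from the minimum at the reactant end of the path; each number in a solvent rests on single points at the gas-phase geometries and is set against the gas phase; 0.5 kcal/mol or less counts as about the same. The calculation finds a barrier of 24.8 kcal/mol in the gas phase. In the conductor-like model acetonitrile lowers the barrier by 1.0 kcal/mol and toluene lowers it by 0.6 kcal/mol. In SMD acetonitrile lowers the barrier by 0.7 kcal/mol and toluene leaves it unchanged to the tenth of a kcal/mol: the second counts as about the same as in the gas phase. The two continuum models part most for toluene: SMD gives a barrier 0.6 kcal/mol higher than the conductor-like model. By charge is meant the IAO charge. The labelled atoms are C1, C2, C4, C5, C7 and O8, the atoms of the reacting chain as drawn: at them C7-C5 forms, O8-C1 breaks, C4-O8 rises to a double bond, C1-C2 rises to a double bond, C7-C4 drops to a single bond and C2-C5 drops to a single bond. At the transition state the labelled atoms bear 0.13 e more charge, signs aside, than at the reactant end of the path. Take 100 steps computed alike whose labelled atoms bear over 0.10 e more charge, signs aside, at the transition state: acetonitrile in the conductor-like model lowers the barrier in 64 of them, leaves it about the same in 21 and raises it in 15; this step is among the 64 with the lower barrier; in SMD acetonitrile lowers this step's barrier.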